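Bonds to make and break, by their atom labels in the drawing: `C1C[C:9](=[O+:3][O-:4])C1.CC(=O)C(C)(C)[SH:6]>>CC(=O)C(C)(C)[S:6][C:9]1([O:3][OH:4])CCC1`. As drawn, from left to right, this step is an addition of the S-H bond of a single thiol molecule across a carbonyl oxide, computed in the gas phase.

To make: C9-S6 and O4-H6. To break: S6-H6. C9-O3 drops to a single bond. Left side first, two molecules. The carbonyl oxide is built on a four-membered ring of carbons: C9 is one of the ring atoms, with a methylene group on either side of it, and it is double-bonded to O3. O3 carries the formal plus charge, and O4, the terminal oxygen, carries the formal minus charge. In the thiol, S6 bears H6 and is attached to a carbon that also holds two methyl groups and an acetyl group. Right side, one molecule, both a sulfide and a hydroperoxide. H6 passes from S6 to O4, and O4 is now the hydroxyl end of the peroxide unit, which is joined through O3 to C9. C9 now holds both S6 and O3 as single-bonded neighbours, a sulfur and an oxygen on one ring carbon. S6 has lost its hydrogen and links two carbons, C9 and the carbon with the methyl and acetyl groups. Neither O3 nor O4 has a formal charge on this side.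

The geometries come from B3LYP-D3(BJ)/def2-SVP and stay the same at both levels; the comparison is of electronic energies in the gas phase; a reaction energy is the difference between the separate, relaxed molecules of the two sides. This step's reaction energy is -40.6 kcal/mol at B3LYP/def2-SVP and -49.6 kcal/mol at B3LYP-D3(BJ)/def2-SVP, a shift of -9.0 kcal/mol. Over 92 counted steps of this class, shifts run from -9.9 kcal/mol to -7.4 kcal/mol in eight cases of ten, with a median of -8.5 kcal/mol; this step, one of those counted, lies inside that span. For a further step in this class, take 8.5 kcal/mol off its reaction energy at B3LYP/def2-SVP to estimate the one at B3LYP-D3(BJ)/def2-SVP; 1.4 kcal/mol is the margin (how far that span reaches from its median); what the margin covers is the shift's spread among the counted steps, not the error of either level. This step by the rule: -40.6 kcal/mol less 8.5 kcal/mol comes to -49.1 kcal/mol; at B3LYP-D3(BJ)/def2-SVP the calculation gives -49.6 kcal/mol, 0.5 kcal/mol away, inside the margin; taken over unchanged, the value at B3LYP/def2-SVP would lie 9.0 kcal/mol from the one at B3LYP-D3(BJ)/def2-SVP.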